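`N#CC/[C:7](=[CH:6]\CCC[CH:1]=[CH2:4])[CH:5]=[CH2:2]`

In the reactant, C7 carries the cyanomethyl group and stands between C5 and C6. C7 is joined to C6 by a double bond, and C5 is joined to the methylene end C2 by a double bond, so the chain C2, C5, C7, C6 is a conjugated diene. C6 also carries a chain of three methylene groups that ends at C1, and C1 is joined by a double bond to the methylene end C4. C2 and C4 are thus both unsubstituted ends, whereas C6 and C1 each hold one hydrogen and the tether.

The step as drawn is `N#CC/[C:7](=[CH:6]\CCC[CH:1]=[CH2:4])[CH:5]=[CH2:2]>>N#CC[C:7]1=[CH:5][CH2:2][CH2:4][C@@H:1]2CCC[C@H:6]21`.

The step drawn here, read from left to right, is an intramolecular Diels-Alder reaction.

Two bonds form, C6-C1 and C2-C4. In the same step, C7-C5 rises to a double bond. C6-C7 drops to a single bond, C5-C2 drops to a single bond, and C1-C4 drops to a single bond. The product is drawn with a six-membered ring fused to a five-membered ring.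

The forecaster reasoned that the alkene carried no activating group and that the cyanomethyl group was not conjugated with the diene. It concluded that the barrier would get little electronic help. The forecaster reasoned that the tether constrained C6 and C1, so C6-C1 should change before C2-C4. It judged the reaction to be exothermic, so the transition state should come early. The forecaster expected both bonds to form in one passage over a single saddle, with no intermediate.

For the energies, what follows is electronic energy at B3LYP-D3(BJ)/def2-SVP in the gas phase, with each barrier counted from the minimum at the reactant end of the path, wherever nothing else is named. For the bonds, by bond order is meant the Wiberg bond order in the IAO basis, by charge the IAO charge.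

C6-C1 and C2-C4 are the two bonds to watch along the path: the point at 2% of the stretch of the path in which the bonds change has an electronic energy at B3LYP-D3(BJ)/def2-SVP in the gas phase of 8.7 kcal/mol above the minimum at the reactant end of the path, with 2.63 Å for C6-C1 (bond order 0.06), 2.74 Å for C2-C4 (0.06).

Where does the transition state lie? The transition state comes at 45% of the stretch of the path in which the bonds change. The blind forecast that the transition state would be early holds: early or late is judged here by the bond orders: on average the two forming bonds have come 36% of their way at the transition state (early under 40%, late over 60%), which makes it early; the place on the way, in per cent of the stretch, is a second measure.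

How high is that saddle? The calculation gives a barrier that comes to 23.2 kcal/mol in electronic energy above the minimum at the reactant end of the path at ωB97M-V/def2-TZVP//B3LYP-D3(BJ)/def2-SVP in the gas phase. Beside it stands a barrier that comes to 18.8 kcal/mol in electronic energy above the minimum at the reactant end of the path at B3LYP-D3(BJ)/def2-SVP in the gas phase. The blind forecast of 25.0 kcal/mol for the barrier in electronic energy above the minimum at the reactant end of the path at B3LYP-D3(BJ)/def2-SVP in the gas phase turned out 6.2 kcal/mol too high.

Do C6-C1 and C2-C4 change one after the other? The blind forecast that C6-C1 would change before C2-C4 along the path does not hold: along the path C2-C4 and C6-C1 change together. At the saddle point itself, C2-C4 and C6-C1 are about equally far along at the transition state.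

The blind forecast that the path would run in one stage holds: the path has a single stage.

Turning once more to C6-C1 and C2-C4, the point at 49% of the stretch of the path in which the bonds change has an electronic energy at B3LYP-D3(BJ)/def2-SVP in the gas phase of 18.6 kcal/mol above the minimum at the reactant end of the path, with 2.19 Å for C6-C1 (bond order 0.40), 2.21 Å for C2-C4 (0.44).

From the point at 49% of that stretch the energy has 55.3 kcal/mol yet to fall to the minimum at the product end of the path. The step has a -36.7 kcal/mol reaction energy in electronic energy between the minima at the two ends of the path at B3LYP-D3(BJ)/def2-SVP in the gas phase.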